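I read the drawing: `CO[C:2](=O)[C@:1]1(C)[CH:7]=[CH:8][C:6](c2ccc(Cl)cc2)=[CH:4]1>>CO[C:2](=O)[C@@H:4]1[C:1](C)=[CH:7][CH:8]=[C:6]1c1ccc(Cl)cc1`. C1 is a ring carbon carrying a methyl group and the ester group, whose carbonyl carbon is C2. C1 is bonded to C4 and to C7. C4 bears one hydrogen and is double-bonded to C6, and C6 carries the aryl group. The ring has five carbons. On the right, C2 sits on C4 and the methyl group stays on C1. So C2-C1 breaks and C2-C4 forms. C1-C7 rises to a double bond and C6-C8 rises to a double bond. C4-C6 drops to a single bond and C8-C7 drops to a single bond. I commit to that bookkeeping.

As drawn, from left to right, this step is a [1,5]-sigmatropic shift of an acyl group around a cyclopentadiene ring.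

What would one expect from these structures? The forecaster reasoned that the migrating group governs the barrier. It reasoned that the carbonyl pi system of the ester could accept electron density from the diene in the transition state. That should stabilise the transition state relative to one with a migrating alkyl group. The aryl group on C6 should have only a small influence. For the reaction energy, the forecaster reasoned that a methyl group placed on a double bond should stabilise the product. It expected the ester group to sit more comfortably on a tertiary carbon. It thought the aryl group would stay conjugated with the diene in both isomers. The product should therefore lie below the reactant.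

Now I need energies. What follows is electronic energy at ωB97M-V/def2-TZVP on geometries from B3LYP-D3(BJ)/def2-SVP in the gas phase wherever nothing else is named, with each barrier counted from the reactant at its lowest located minimum.

The calculation arrives at a barrier in electronic energy above the reactant at its lowest located minimum at ωB97M-V/def2-TZVP//B3LYP-D3(BJ)/def2-SVP in the gas phase that comes to 29.6 kcal/mol. The blind forecast of 27.0 kcal/mol for the barrier in electronic energy above the reactant at its lowest located minimum at ωB97M-V/def2-TZVP//B3LYP-D3(BJ)/def2-SVP in the gas phase came out 2.6 kcal/mol too low.

Next I change the zero. The path has a barrier in electronic energy above the minimum at the reactant end of the path at ωB97M-V/def2-TZVP//B3LYP-D3(BJ)/def2-SVP in the gas phase that comes to 29.6 kcal/mol.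

Now I keep the geometries and change the level. The barrier in electronic energy above the reactant at its lowest located minimum in the gas phase, always with the saddle point and the minima on both sides as optimised at B3LYP-D3(BJ)/def2-SVP, comes to 26.8 kcal/mol at B3LYP-D3(BJ)/def2-SVP, 26.8 kcal/mol at B3LYP/6-31G(d), 28.0 kcal/mol at M06-2X/6-311+G(d,p), 28.0 kcal/mol at ωB97X-D/def2-SVP and 29.6 kcal/mol at ωB97M-V/def2-TZVP. I set each one against the level of the geometry. Going from B3LYP-D3(BJ)/def2-SVP to B3LYP/6-31G(d)//B3LYP-D3(BJ)/def2-SVP, in electronic energy in the gas phase, moves the barrier, counted from the reactant at its lowest located minimum, by 0.0 kcal/mol, which counts as about the same. Then, going from B3LYP-D3(BJ)/def2-SVP to M06-2X/6-311+G(d,p)//B3LYP-D3(BJ)/def2-SVP, in electronic energy in the gas phase, raises the barrier, counted from the reactant at its lowest located minimum, by 1.2 kcal/mol. Then, going from B3LYP-D3(BJ)/def2-SVP to ωB97X-D/def2-SVP//B3LYP-D3(BJ)/def2-SVP, in electronic energy in the gas phase, raises the barrier, counted from the reactant at its lowest located minimum, by 1.2 kcal/mol.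

Solvent comes last. Going from the gas phase to a conductor-like polarizable continuum model of acetonitrile at B3LYP-D3(BJ)/def2-SVP, in electronic energy, moves the barrier, counted from the reactant at its lowest located minimum, by 0.6 kcal/mol, which counts as about the same, and going from the gas phase to the SMD (solvation model based on density) continuum model of acetonitrile at B3LYP-D3(BJ)/def2-SVP, in electronic energy, moves the barrier, counted from the reactant at its lowest located minimum, by 0.7 kcal/mol, which counts as about the same. I take the other solvent next. Going from the gas phase to a conductor-like polarizable continuum model of toluene at B3LYP-D3(BJ)/def2-SVP, in electronic energy, moves the barrier, counted from the reactant at its lowest located minimum, by 0.3 kcal/mol, which counts as about the same, and going from the gas phase to the SMD (solvation model based on density) continuum model of toluene at B3LYP-D3(BJ)/def2-SVP, in electronic energy, moves the barrier, counted from the reactant at its lowest located minimum, by 0.4 kcal/mol, which counts as about the same.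

I end on where the step leads. The step shows a reaction energy in electronic energy between the separate, relaxed molecules of the two sides at ωB97M-V/def2-TZVP//B3LYP-D3(BJ)/def2-SVP in the gas phase that comes to -4.6 kcal/mol. The blind forecast of -3.0 kcal/mol for the reaction energy in electronic energy between the separate, relaxed molecules of the two sides at ωB97M-V/def2-TZVP//B3LYP-D3(BJ)/def2-SVP in the gas phase came out 1.6 kcal/mol too high, which counts as a hit. The path shows a reaction energy in electronic energy between the minima at the two ends of the path at ωB97M-V/def2-TZVP//B3LYP-D3(BJ)/def2-SVP in the gas phase that comes to -3.7 kcal/mol. It also shows a reaction energy in electronic energy between the minima at the two ends of the path at B3LYP-D3(BJ)/def2-SVP in the gas phase that comes to -6.0 kcal/mol.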